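`C[C:8](C)=[S+:1][O-:6].C[C:7]#[C:4]C(F)(F)F`

Look first at the two molecules. In the sulfine, C8 carries two methyl groups and a double bond to S1, and S1 carries O6, with a formal plus on sulfur and a formal minus on oxygen. In the alkyne, C7 carries a methyl group and C4 carries a trifluoromethyl group. Here is the reaction: `C[C:8](C)=[S+:1][O-:6].C[C:7]#[C:4]C(F)(F)F>>C[C:8]1(C)[S:1][O:6][C:7](C)=[C:4]1C(F)(F)F`. The step drawn here, read from left to right, is a 1,3-dipolar cycloaddition of a sulfine (a thiocarbonyl oxide) to an alkyne.

What must change? C8-C4 and O6-C7 are new bonds, C8-S1 drops to a single bond, and the triple bond C4-C7 drops to a double bond. The product has a ring of five atoms.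

How high should the climb be? The forecaster reasoned that the trifluoromethyl group would pull electron density out of the triple bond. That should bring the alkyne's acceptor level closer to the sulfine's donor level and ease the climb. The forecaster also expected the methyl groups on C8 to meet the trifluoromethyl group on C4 head on, which should push the barrier back up.

And the energy released? The forecaster argued that exchanging a triple bond for a double bond and two new sigma bonds would pay handsomely. Losing the sulfine's charge separation should release more. The forecaster thought the weak sulfur-oxygen single bond in the new ring would pay some of that back.

Now fix the convention: what follows is electronic energy at ωB97M-V/def2-TZVP on geometries from B3LYP-D3(BJ)/def2-SVP in the gas phase wherever nothing else is named, with each barrier counted from the separated molecules. The calculation arrives at a barrier in electronic energy above the separated molecules at ωB97M-V/def2-TZVP//B3LYP-D3(BJ)/def2-SVP in the gas phase that comes to 19.0 kcal/mol. As for the height of the climb, the blind forecast of 19.0 kcal/mol for the barrier in electronic energy above the separated molecules at ωB97M-V/def2-TZVP//B3LYP-D3(BJ)/def2-SVP in the gas phase came out exactly right, which counts as a hit.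

But where does your count begin? Start from the complex of the two partners, and you have a barrier in electronic energy above the complex of the two partners at ωB97M-V/def2-TZVP//B3LYP-D3(BJ)/def2-SVP in the gas phase that comes to 26.4 kcal/mol. The geometry's own method has a figure for the gap between the two zeros: counted from the complex of the two partners the barrier in electronic energy at B3LYP-D3(BJ)/def2-SVP in the gas phase is 11.6 kcal/mol higher than counted from the separated molecules. One caution: in a basis of this size each partner borrows the other's basis functions once the two are close, which lowers the complex and the transition state by a few kcal/mol against the separated molecules (basis-set superposition).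

Now keep the structures and change the method. What happens to the number? With the saddle point and the minima on both sides kept as optimised at B3LYP-D3(BJ)/def2-SVP, the barrier in electronic energy above the separated molecules in the gas phase comes to 8.8 kcal/mol at B3LYP-D3(BJ)/def2-SVP, 8.5 kcal/mol at B3LYP-D3(BJ)/6-31G(d), 13.2 kcal/mol at M06-2X/6-311+G(d,p), 17.6 kcal/mol at PBE0-D3(BJ)/def2-TZVP and 19.0 kcal/mol at ωB97M-V/def2-TZVP. Each step can be read against the geometry's own method. Going from B3LYP-D3(BJ)/def2-SVP to B3LYP-D3(BJ)/6-31G(d)//B3LYP-D3(BJ)/def2-SVP, in electronic energy in the gas phase, moves the barrier, counted from the separated molecules, by 0.2 kcal/mol, which counts as about the same. Going from B3LYP-D3(BJ)/def2-SVP to M06-2X/6-311+G(d,p)//B3LYP-D3(BJ)/def2-SVP, in electronic energy in the gas phase, raises the barrier, counted from the separated molecules, by 4.5 kcal/mol. Going from B3LYP-D3(BJ)/def2-SVP to PBE0-D3(BJ)/def2-TZVP//B3LYP-D3(BJ)/def2-SVP, in electronic energy in the gas phase, raises the barrier, counted from the separated molecules, by 8.8 kcal/mol.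

Last comes the surrounding continuum. Going from the gas phase to a conductor-like polarizable continuum model of acetonitrile at B3LYP-D3(BJ)/def2-SVP, in electronic energy, raises the barrier, counted from the separated molecules, by 4.4 kcal/mol, and going from the gas phase to the SMD (solvation model based on density) continuum model of acetonitrile at B3LYP-D3(BJ)/def2-SVP, in electronic energy, raises the barrier, counted from the separated molecules, by 4.2 kcal/mol. Going from the gas phase to a conductor-like polarizable continuum model of toluene at B3LYP-D3(BJ)/def2-SVP, in electronic energy, raises the barrier, counted from the separated molecules, by 2.3 kcal/mol, and going from the gas phase to the SMD (solvation model based on density) continuum model of toluene at B3LYP-D3(BJ)/def2-SVP, in electronic energy, raises the barrier, counted from the separated molecules, by 2.7 kcal/mol.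

So where does the step lead? The path ends with a -45.1 kcal/mol reaction energy in electronic energy between the minima at the two ends of the path at ωB97M-V/def2-TZVP//B3LYP-D3(BJ)/def2-SVP in the gas phase. The geometry's own method gives a -52.2 kcal/mol reaction energy in electronic energy between the minima at the two ends of the path at B3LYP-D3(BJ)/def2-SVP in the gas phase. The separated molecules give a -52.6 kcal/mol reaction energy in electronic energy between the separate, relaxed molecules of the two sides at ωB97M-V/def2-TZVP//B3LYP-D3(BJ)/def2-SVP in the gas phase. The blind forecast of -38.0 kcal/mol for the reaction energy in electronic energy between the separate, relaxed molecules of the two sides at ωB97M-V/def2-TZVP//B3LYP-D3(BJ)/def2-SVP in the gas phase came out 14.6 kcal/mol too high.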